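`O=[C:1]1C[O:3][CH2:8]1`

Which bonds among C1, C8, H8 and O3 have to be made and broken in `O=[C:1]1C[O:3][CH2:8]1>>O=[CH:1]C[O+:3]=[CH-:8]`? Sorted by what happens to the bonds, this step stands with steps that start from one molecule, from two public data sets, recomputed at one level, in which likewise a carbon-hydrogen bond forms, a carbon-carbon bond breaks, a carbon-hydrogen bond breaks and a carbon-oxygen single bond becomes a double bond. The sorting looks at the changing bonds and at which of them share an atom, at nothing beyond in the molecule; the members hold up to 10 non-hydrogen atoms.

What is the reactant? It is a ketone with a four-membered ring. C1 carries the carbonyl oxygen and is bonded to C8 and to an unlabelled methylene carbon. O3 is the ring oxygen, bonded to that methylene carbon and to C8. C8 is a second ring methylene carbon, bearing H8 and one further hydrogen.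

Which changes does the step make? The C1-C8 bond breaks, and this opens the ring. The C8-H8 bond breaks, and the C1-H8 bond forms in the same step. The C8-O3 bond rises to a double bond.

What do the reacting atoms form at the saddle point? Three of the four named atoms form a ring there, and the other labelled atom lies outside it.

What is new in the product? It is an open chain. C1 now bears the former H8 and stands as a formyl carbon. O3 carries a formal positive charge, and C8, with a single hydrogen, carries a formal negative charge.

In this class one molecule passes through the saddle point; level, geometries and harmonic frequencies: B3LYP-D3(BJ)/def2-SVP, gas phase; both barriers count from the minimum at the reactant end of the path. At absolute zero the vibrations still hold energy, the zero-point energy; its change up to the saddle point corrects the electronic barrier. -2.3 kcal/mol: that is the correction of this step, whose barrier is 65.2 kcal/mol in electronic energy and 62.9 kcal/mol with zero-point energy. -4.3 kcal/mol is the median correction over 199 of the class's steps, and -5.3 kcal/mol to -3.2 kcal/mol holds four in five of them; the step told here lies over that range. To estimate a further step of this class, take 4.3 kcal/mol off its electronic barrier and expect to be within 1.1 kcal/mol, as for at least four in five counted steps. On this step the rule predicts 60.9 kcal/mol, the calculation finds 62.9 kcal/mol, 2.0 kcal/mol away, outside the margin.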